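`CC[B:6](CC)[CH2:5][C:4](C1CC1)=[O:1]`

Straight off the drawing: boron B6 carries two ethyl groups, and the carbonyl carbon C4 carries a cyclopropyl ring, with the methylene carbon C5 as its other neighbour: `CC[B:6](CC)[CH2:5][C:4](C1CC1)=[O:1]>>CC[B:6](CC)[O:1][C:4](C1CC1)=[CH2:5]`.

As drawn, from left to right, this step is a 1,3-shift of boron from carbon to oxygen in an alpha-boryl ketone.

The left-hand molecule is a ketone, with O1 double-bonded to C4. C5 has two hydrogens and links C4 to B6. B6 has three carbon neighbours, the two ethyl carbons and C5. O1 has C4 as its only neighbour. The chain from B6 to O1 runs through C5 and C4. One bond breaks and one forms: B6-C5 breaks and B6-O1 forms. In the same step C4-O1 drops to a single bond and C5-C4 rises to a double bond. The product `[CH2:5]=[C:4]([O:1][B:6](CC)CC)C1CC1` has boron on oxygen: O1 now links B6 to C4, and C5 is a terminal methylene end.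

In this class one molecule passes through the saddle point; its barriers here are measured from the reactant at its lowest located minimum, at B3LYP-D3(BJ)/def2-SVP, gas phase, on that level's own geometries and harmonic frequencies. A barrier with zero-point energy is the electronic barrier plus the change in the energy that vibrations retain at absolute zero. In electronic energy the barrier is 9.3 kcal/mol, with zero-point energy 9.1 kcal/mol: this step's correction comes to -0.2 kcal/mol. 88 steps of the class are counted: their median correction is -1.4 kcal/mol, and four of five run from -2.0 kcal/mol to -0.1 kcal/mol; this step's correction lies inside that range. For a further step of the class: its electronic barrier less 1.4 kcal/mol, margin 1.3 kcal/mol: enough in at least four of five counted steps. Here: 9.3 kcal/mol less 1.4 kcal/mol leaves 7.9 kcal/mol, against 9.1 kcal/mol computed: 1.2 kcal/mol apart, inside the margin.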